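`O=[CH:9][C:1](O)(O)C[CH:5]=[O:2]`

Read the drawing with me: C1 carries two hydroxyl groups and is bonded directly to the aldehyde carbon C9, and a single methylene carbon links it to C5, a second aldehyde carbon, with O2 as its carbonyl oxygen: `O=[CH:9][C:1](O)(O)C[CH:5]=[O:2]>>O=[CH:9][O:2][CH:5]1C[C:1]1(O)O`. In this step, as in every member of its class, a carbon-carbon bond forms, a carbon-oxygen bond forms, a carbon-carbon bond breaks and a carbon-oxygen double bond becomes a single bond; the members are steps that start from one molecule, all from two public data sets and recomputed here. Of a structure only the changing bonds, and which of them have an atom in common, decide on membership; 10 non-hydrogen atoms is the largest member's size. How many rings does the reactant hold? None: you start from an open chain. Now take the bonds one at a time. C1-C5 is the new carbon-carbon bond, joining the two carbons that the methylene carbon already links. C9-O2 is the new carbon-oxygen bond, so the aldehyde carbon C9 is now attached to the oxygen of the other aldehyde group. C1-C9 breaks, and C5-O2 drops to a single bond. What do you have in the product? A three-membered carbon ring of C1, C5 and the methylene carbon. C5 now bears a formate ester group through O2, and C1 bears the two hydroxyl groups as a ring atom. And the saddle point between the two? There the reacting atoms C1, C5, O2 and C9 form a ring of four atoms. Counted from the minimum at the reactant end of the path: electronic energies, gas phase, geometries from B3LYP-D3(BJ)/def2-SVP throughout. At M06-2X/def2-TZVP this step's barrier is 69.0 kcal/mol, at ωB97M-V/def2-TZVP 71.4 kcal/mol: a move by +2.4 kcal/mol. For that change the class's median is +0.6 kcal/mol over 119 steps computed alike; eight of ten lie between -1.3 kcal/mol and +2.0 kcal/mol; this step lies over the upper end of that span. The class's median move, +0.6 kcal/mol, is smaller than the allowance, so it is the allowance that counts; the barrier at ωB97M-V/def2-TZVP of a next step computed alike is estimated by its barrier at M06-2X/def2-TZVP with the class's median added, give or take 1.9 kcal/mol: in the class itself that held for eight of ten or more of the steps. With nothing added this step's barriers at M06-2X/def2-TZVP and at ωB97M-V/def2-TZVP lie 2.4 kcal/mol apart; once the median is added the distance is 1.8 kcal/mol (the sum: 69.6 kcal/mol): within the allowance; the allowance is the greater distance from the median to an end of the span, so a step past the end nearer the median may still lie within it. This step is itself among the 119 steps counted.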